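`C[C:4]1=[C:2](Cl)[C:1](=O)[C:9](=[O:8])[N:10]1C>>C/[C:4]([C:2](Cl)=[C:1]=O)=[N:10]\C.[C-:9]#[O+:8]`

`CC(=O)[C:2]1=[C:4](C)[N:10](C)[C:9](=[O:8])[C:1]1=[O:3]>>CC(=O)[C:2](/[C:4](C)=[N:10]/C)=[C:1]=[O:3].[C-:9]#[O+:8]`

Taken from left to right as drawn, each of the two reactions is a loss of carbon monoxide from a pyrrole-2,3-dione to an imidoylketene.

One group is changed between the two reactions: the chloro member carries a chlorine atom on C2, and the acetyl member carries an acetyl group there, bonded through its carbonyl carbon. On the left-hand side of each reaction stands one molecule, a five-membered ring of N10, C9, C1, C2 and C4, with carbonyl groups at C9 and C1. On the right-hand side stand two molecules: the open-chain imidoylketene, which holds N10, C4, C2 and C1, and carbon monoxide, which consists of C9 and O8. For both members the same bonds are gone: N10-C9 and C9-C1 break, and the ring is open. The right-hand side joins no pair of atoms that was unbonded on the left. What differs is the multiplicity of four bonds: N10-C4 rises to a double bond, C1-C2 rises to a double bond, C9-O8 is a triple bond in place of a double bond, and C2-C4 drops to a single bond. The changed group stands on C2 on both sides. C2 is itself an atom whose bonds change, and it is next to C1, an end of the broken C9-C1; N10-C9 lies further off.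

A reaction energy is, for both members, the difference between the separate, relaxed molecules of the two sides, left-hand side subtracted from right-hand side; two reaction energies within 1.0 kcal/mol of each other are too close to call; otherwise the more negative one is named as the lower; only the medium changes; the reaction energies stay electronic and at B3LYP-D3(BJ)/def2-SVP; the structures of reactants and products were optimised once, in the gas phase, and both media use them.

In the gas phase the reaction energy of the chloro member is 47.3 kcal/mol and that of the acetyl member 45.1 kcal/mol; the acetyl member's reaction energy is the lower of the two, by 2.2 kcal/mol.

The reaction energies in a conductor-like polarizable continuum model of acetonitrile are 53.2 kcal/mol (the chloro member) and 50.0 kcal/mol (the acetyl member); the acetyl member's reaction energy is the lower of the two, by 3.2 kcal/mol.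

The difference, the acetyl member's reaction energy less the chloro member's, is itself a reaction energy: that of a formal exchange, the acetyl member's reaction run forwards and the chloro member's run backwards.

Between the gas phase and the conductor-like model of acetonitrile the shifts in reaction energy are +5.9 kcal/mol for the chloro member, +4.9 kcal/mol for the acetyl member; that takes the difference from -2.2 kcal/mol to -3.2 kcal/mol: a change of 1.0 kcal/mol.

From 158 reactions of this class 252 pairs were formed and counted: one reaction energy shifts by 4.5 kcal/mol and a pair's difference by 0.7 kcal/mol (median sizes); in eight pairs out of ten the difference changes by 1.5 kcal/mol at most; for the 196 pairs that can be ranked in the gas phase, the ranking in the conductor-like model of acetonitrile is the same in 174, reversed in 2 and too close to call in 20; this pair is one of the pairs counted for the class.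

In the case of one more pair from this class, the difference in the gas phase serves as the estimate in the conductor-like model of acetonitrile, to within 1.5 kcal/mol eight times out of ten; the lower member stays the lower in 174 of 196 pairs that can be ranked; for a single reaction energy the median shift is 4.5 kcal/mol: at least twice a difference's 0.7 kcal/mol; agreement between the two settings is counted; the accuracy of the continuum model is a separate matter.

This pair's own difference changes by 1.0 kcal/mol between the two settings, within the rule's 1.5 kcal/mol; in the gas phase as in the conductor-like model of acetonitrile, the lower reaction energy belongs to the acetyl member.

How often such an estimate holds was counted on some computed cases of the class; for further cases it may hold less often.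

The gas-phase reaction energies are better taken from ωB97M-V/def2-TZVP, which on the same geometries gives +37.7 kcal/mol for the chloro member and +34.0 kcal/mol for the acetyl member.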